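In `C/[CH:5]=[CH:6]/[CH:3]=[CH:1]/Cl.C[CH:4]=[O:9]>>C[C@H:5]1[CH:6]=[CH:3][C@@H:1](Cl)[O:9][C@@H:4]1C`, a chlorine atom sits on C1 and a methyl group on C5, the two ends of the diene, while a methyl group sits on C4, the carbonyl carbon of acetaldehyde, whose oxygen is O9. As drawn, from left to right, this step is a hetero-Diels-Alder reaction of a diene with a heterodienophile. The diene is a chain of four carbons, C5, C6, C3 and C1, with double bonds at C5-C6 and C3-C1 joined by the single bond C6-C3. The new bond C5-C4 links the methyl-bearing end of the diene to the carbonyl carbon, and the new bond C1-O9 links the chlorine-bearing end to the carbonyl oxygen. C5-C6, C3-C1 and C4-O9 each drop to a single bond, and C6-C3 rises to a double bond. In the product, a six-membered ring of five carbons and one oxygen, C1 bears chlorine and O9, C4 bears methyl and O9, and C5 bears methyl and C4. In this class two molecules meet at the saddle point; its barriers here are measured from the separated molecules, at B3LYP-D3(BJ)/def2-SVP, gas phase, on that level's own geometries and harmonic frequencies. The energy that vibrations keep at absolute zero, the zero-point energy, differs between starting point and saddle point: that difference is added to the electronic barrier. This step's barrier: 23.6 kcal/mol in electronic energy, 26.0 kcal/mol with zero-point energy; the correction is +2.4 kcal/mol. 630 of this class's steps give a median correction of +2.0 kcal/mol; their middle four fifths span +1.4 kcal/mol to +2.5 kcal/mol; the step told here lies inside that range. On a further step of the class add 2.0 kcal/mol to the electronic barrier and keep a margin of 0.6 kcal/mol: that held in at least four of five counted steps. For this step the sum is 25.6 kcal/mol, the computed barrier 26.0 kcal/mol: a gap of 0.4 kcal/mol, inside the margin. The transition state computed for this step is the exo one; the endo one lies lower in energy.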